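Begin with what is drawn and trust nothing else: `c1(ccc(S(=O)(N)=O)cc1)N[C@@H]([C@H]([C@@]([NH+:5]1CCCC1)([O-:7])OCC(F)(F)F)O)c1ccccc1.[O:10]=[c:8]1cccc[nH:2]1>>c1cc([C@H]([C@H]([C@@]([N:5]2CCCC2)([OH:7])OCC(F)(F)F)O)Nc2ccc(S(=O)(N)=O)cc2)ccc1.c1c[c:8]([OH:10])[n:2]cc1`. In the substrate one carbon bears O7, with a formal negative charge, and a trifluoroethoxy group. The same carbon bears N5, a ring nitrogen with H5 and a formal positive charge. The next carbon along the chain carries a hydroxyl group. In the pyridone, N2 bears H2, and the neighbouring C8 carries O10 as a carbonyl oxygen.

Which bonds have to change? O7-H2 and H5-O10 form, while N5-H5 and N2-H2 break. In the product the former H2 sits on O7 and the former H5 sits on O10. The change drawn is a proton relay by way of 2-pyridone that turns a zwitterionic tetrahedral adduct into the neutral form.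

What can be said from the drawing alone? The forecaster reasoned that the charge-separated reactant should be strongly destabilised. It reasoned that neutralising this reactant should release energy, so that the step should be easy. It expected the main cost to come from the pyridone giving up its amide stabilisation. The forecaster argued that the alkoxide O7 would supply the driving force. It expected H2 to lie closer to O7 than to N2 in the transition state, and it expected N2-H2 to be stretched.

A claim of that kind needs geometry behind it. Where do the two protons stand at the saddle point? The optimised transition state has O7-H2 of length 1.15 Å and H5-O10 at 1.45 Å and N5-H5 at 1.11 Å and N2-H2 at 1.34 Å at the transition state. The guess of 1.12 Å for O7-H2 proved 0.03 Å too short. On N2-H2, the forecast of 1.38 Å for N2-H2 came out 0.04 Å too long.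

A distance means little without a reference. The bonds that break have as their reference an N5-H5 distance of 1.05 Å at the path's start and an N2-H2 distance of 1.05 Å at the path's reactant end. On the other side stand an O7-H2 distance of 1.00 Å at the end of the path and an H5-O10 distance of 1.00 Å at the path's end.

Is a distance enough? Bond orders give a second measure. Bond orders are Wiberg's, computed with GFN2-xTB. Around H2, the calculation assigns a bond order of 0.50 for O7-H2 in the transition state and a bond order of 0.37 for N2-H2. Around H5, the same saddle point has a bond order of 0.67 for N5-H5 and a bond order of 0.22 for H5-O10.

What about the pyridone framework itself? In the drawn product O10 carries the former H5 and is singly bonded to C8. At the saddle point the calculation shows a bond order of 1.36 for O10-C8 at the saddle point.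

That leaves what no drawing can supply: how high is the barrier? A neural network potential named OrbMol v2 produced energies and structures. Numbers mean gas-phase free energy (298 K, 1 atm, low modes treated after Grimme), measured from the minimum at the start of the path, where nothing else is named; at the start of the path the molecules lie together as one complex. The calculation arrives at a 1.0 kcal/mol barrier. The blind guess of 3.0 kcal/mol for the barrier proved 2.0 kcal/mol too high. The barrier comes from one initial conformer.

And what is the balance of the step? It comes to a -0.8 kcal/mol reaction energy between the two end minima, the products lying together as one complex. The potential approximates ωB97M-V/def2-TZVPD. The energy of the saddle point was lowered by three tenths of a kcal/mol, a correction fitted to DFT on like steps.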